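As a synthetic chemist I read the groups off the drawing, `CC[n:8]1[n:4][c:1](-c2ccc(F)cc2)[o:9][c:2]1=O>>CC[N-:8][N+:4]#[C:1]c1ccc(F)cc1.O=[C:2]=[O:9]`, before anything else. An ethyl group sits on N8, and a phenyl ring with a fluorine para to its point of attachment sits on C1. C2 carries a carbonyl oxygen, and its ring neighbours are N8 and O9. N4 bears no substituent and stands between N8 and C1, while O9 stands between C1 and C2. The starting material is one neutral molecule with one five-membered ring, made up of two nitrogens, two carbons and one oxygen. The reaction takes this ring apart and gives two molecules, with no partner coming in from outside. C1-O9 breaks, and N8-C2 breaks. One product is carbon dioxide, made of C2, its carbonyl oxygen and O9, and in it C2-O9 rises to a double bond. The other product is an open chain in which C1-N4 is a triple bond, N4 bears a positive charge and N8 bears a negative charge.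

The numbers of 47 reactions of our own computing, each, as drawn, a loss of carbon dioxide from a 1,3,4-oxadiazol-2(3H)-one to a nitrile imine, stand together on a card (a summary in numbers, counted over reactions of one class) of this reaction's class; they all start from a 3-methyl-1,3,4-oxadiazol-2-one with an aryl or hetaryl group at position 5, a 3-ethyl-1,3,4-oxadiazol-2-one with an aryl or hetaryl group at position 5, or a 5-methyl-1,3,4-oxadiazol-2-one with an aryl or hetaryl group on nitrogen 3. Electronic energies throughout, at ωB97M-V/def2-TZVP//B3LYP-D3(BJ)/def2-SVP in the gas phase; barriers are measured from the minimum at the reactant end of the path. The card's median barrier is 60.2 kcal/mol, and eight of ten of its barriers lie between 58.5 kcal/mol and 62.3 kcal/mol. Tried on its own members, each left out in turn, the median of the others misses the calculated barrier by 1.3 kcal/mol on the mean; 79% of these estimates lie within two kcal/mol. Made without this reaction, the estimate is 60.2 kcal/mol. This reaction's barrier from the calculation itself is 60.2 kcal/mol. Held against the range that eight in ten of the card's barriers fill, this barrier lies inside it. The estimate came out exactly right, to the tenth; the card's mean error is 1.3 kcal/mol. At the saddle point, in eight of ten of the card's reactions C1-O9 measures between 2.28 Å and 2.48 Å; the card's estimate is 2.46 Å, the calculated length 2.49 Å; in eight of ten of the card's reactions N8-C2 measures between 1.66 Å and 1.77 Å; the card's estimate is 1.68 Å, the calculated length 1.66 Å.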